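`[CH2:6]=[N+:1]=[N-:2].C[C:7]1=[CH:3]C1`

Five atoms form the ring in which the bonds change at the saddle point: C6, N1, N2, C7 and C3, in the reaction `[CH2:6]=[N+:1]=[N-:2].C[C:7]1=[CH:3]C1>>C[C@@:7]12C[C@@H:3]1[CH2:6][N:1]=[N:2]2`. The step drawn here, read from left to right, is a 1,3-dipolar cycloaddition of a diazo compound to an alkene.

The diazo compound `[CH2:6]=[N+:1]=[N-:2]` is an unbranched chain of three heavy atoms. Its carbon, C6, bears two hydrogens and is joined by a double bond to N1. N1 carries a formal positive charge and is joined by a double bond to the terminal N2, which carries a formal negative charge. The alkene `C[C:7]1=[CH:3]C1` is a ring of three carbons. Its double bond links C7 and C3. C7 bears a methyl group, C3 bears one hydrogen, and the third ring carbon is an unlabelled methylene group, joined by single bonds to both.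

Two bonds form, and each joins an end of the diazo chain to an alkene carbon. C6-C3 forms between the carbon end and the hydrogen-bearing alkene carbon. N2-C7 forms between the terminal nitrogen and the methyl-bearing alkene carbon. C6-N1 drops to a single bond, and C3-C7 drops to a single bond. As drawn, a double bond joins N1 and N2 on both sides of the arrow.

The product `C[C@@:7]12C[C@@H:3]1[CH2:6][N:1]=[N:2]2` has a new ring that runs through C6, N1, N2, C7 and C3 and shares C3 and C7 with the ring of three carbons. C7 now bears its methyl group and N2, C3 its hydrogen and C6, and neither nitrogen carries a formal charge.

Counted from the separated molecules; in this class two molecules meet at the saddle point; all at B3LYP-D3(BJ)/def2-SVP in the gas phase, the geometries and harmonic frequencies too. The energy that vibrations keep at absolute zero, the zero-point energy, differs between starting point and saddle point: that difference is added. In electronic energy 8.6 kcal/mol, with zero-point energy 10.3 kcal/mol: this reaction's correction comes to +1.7 kcal/mol. 641 reactions of the class are counted: their median correction is +1.6 kcal/mol, and four of five run from +1.2 kcal/mol to +2.0 kcal/mol. For a further reaction of the class: its electronic barrier plus 1.6 kcal/mol, margin 0.4 kcal/mol: enough in at least four of five counted reactions. For this reaction the sum is 10.2 kcal/mol, the computed barrier 10.3 kcal/mol: a gap of 0.1 kcal/mol, inside the margin.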